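Looking at the two drawings, the forecaster thought of a dipole adding across a ring alkene to give a new ring fused onto the lactone. Let us stay with the structures for a moment. Partner A is `[CH2:6]=[N+:1]([O-:5])CC`, which bears N1, O5 and C6, and partner B is `O=C1[CH:7]=[CH:9]CO1`, which bears C7 and C9. In partner A the nitrogen carries a formal positive charge, an ethyl group, a methylene end and an oxygen with a formal negative charge. Partner B is a five-membered lactone with one carbon-carbon double bond in the ring; C7 sits next to the carbonyl carbon, and C9 sits next to the ring methylene that leads to the ring oxygen. C6-C7 forms and O5-C9 forms, so a second five-membered ring closes, giving `CC[N:1]1[CH2:6][C@@H:7]2C(=O)OC[C@@H:9]2[O:5]1`. As drawn, C6-N1 drops to a single bond. C7-C9 drops to a single bond as well.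

Now the forecaster's line of thought. The forecaster mistook the contact between the methylene carbon of the dipole and the alkene carbon beside the carbonyl for the leading orbital interaction, which in the usual picture pairs the dipole's nucleophilic end, O5, with the alkene's electrophilic end, C9. It reasoned that the carbon-carbon distance at the saddle point should therefore be the shorter of the two, and that the carbon-oxygen distance should be the longer. On the barrier, the forecaster judged the lactone alkene to be only moderately activated, and it expected a further cost in free energy from bringing two molecules together. As to the look of the saddle point, the forecaster pictured both new bonds still stretched beyond their final lengths, but it thought the carbon-carbon bond would be developed enough to call the transition state central.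

We turn to the optimised saddle point, which is exo, has the reacting atoms in a ring of five atoms and shows a single imaginary frequency of 386i cm-1. We take the carbon-carbon contact and find C6-C7 measuring 2.19 Å at the transition state. The forecast of 2.12 Å for C6-C7 was 0.07 Å too short, which counts as a hit. Across the ring, the geometry has O5-C9 measuring 2.00 Å. On this second distance, the forecast of 2.40 Å for O5-C9 was 0.40 Å too long. For scale, the path ends with C6-C7 measuring 1.56 Å at the product end of the path and O5-C9 measuring 1.43 Å.

How far along are the bonds electronically? A word on conventions before we answer: the bond orders are of Wiberg's kind, in the IAO basis and the charges are IAO charges, at B3LYP-D3(BJ)/def2-SVP. With that settled, the bond order of C6-C7 at the transition state, 0.37, and that of O5-C9, 0.40, are about the same. In terms of progress, the two forming bonds have made 41% of their change in bond order on average at the transition state. Along the path O5-C9 and C6-C7 change together. Concerning the position of the saddle point, the blind forecast that the transition state would be central holds: the transition state is central.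

What passes between the two molecules? The orbital energies say that the gap from the HOMO of partner B to the LUMO of partner A at B3LYP-D3(BJ)/def2-SVP, 7.0 eV, is larger than the gap from the HOMO of partner A to the LUMO of partner B at B3LYP-D3(BJ)/def2-SVP, 4.5 eV. In keeping with the direction of that gap, partner A has given up 0.07 e of charge at the transition state.

Now we need energies, and here is how we count them: unless something else is named, an energy here is a free energy (harmonic, 1 M) at ωB97M-V/def2-TZVP on geometries from B3LYP-D3(BJ)/def2-SVP in the gas phase, and a barrier is counted from the separated molecules. We can split the electronic climb into parts, and the 16.6 kcal/mol of electronic energy to distort partner A, the 9.6 kcal/mol of electronic energy to distort partner B and the electronic interaction energy of -22.9 kcal/mol between them add up to the barrier of 3.3 kcal/mol in electronic energy above the separated molecules at B3LYP-D3(BJ)/def2-SVP in the gas phase. On the product side the cycloaddition comes with a reaction energy of -19.5 kcal/mol in free energy (harmonic, 1 M) between the separate, relaxed molecules of the two sides at ωB97M-V/def2-TZVP//B3LYP-D3(BJ)/def2-SVP in the gas phase. What the two molecules have to surmount is a 20.1 kcal/mol barrier in free energy (harmonic, 1 M) above the separated molecules at ωB97M-V/def2-TZVP//B3LYP-D3(BJ)/def2-SVP in the gas phase. Against that figure, the blind forecast of 27.0 kcal/mol for the barrier in free energy (harmonic, 1 M) above the separated molecules at ωB97M-V/def2-TZVP//B3LYP-D3(BJ)/def2-SVP in the gas phase was 6.9 kcal/mol too high.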